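`C[CH:9]=[CH2:8].C[CH2:3][NH:4]N`

A methyl group sits on C9 of propene and another on C3 of ethylhydrazine in the reaction as drawn, `C[CH:9]=[CH2:8].C[CH2:3][NH:4]N>>C/[CH:3]=[N:4]\N.C[CH2:9][CH3:8]`. In this step, as in every member of its class, two carbon-hydrogen bonds form, a carbon-hydrogen bond breaks, a hydrogen-nitrogen bond breaks, a carbon-nitrogen single bond becomes a double bond and a carbon-carbon double bond becomes a single bond; the members are steps that start from two molecules, all from a public data set and recomputed here. In the steps of one class the same bonds change and the same ones share an atom; the members have at most 10 non-hydrogen atoms. Propene carries its double bond between C9, which bears the methyl group and one hydrogen, and C8, a methylene end. Ethylhydrazine brings two neighbouring reacting atoms: C3, the methylene carbon of the ethyl group, which carries H3, a second hydrogen and the methyl group, and N4, which bears H4, the ethyl group and the terminal amino group. H3 passes from C3 to C9: H3-C3 breaks and C9-H3 forms. H4 passes from N4 to C8: H4-N4 breaks and C8-H4 forms. C3-N4 rises to a double bond, and C9-C8 drops to a single bond. At the saddle point the reacting atoms C9, C8, H4, N4, C3 and H3 form a ring of six atoms. The new double bond makes the first product the hydrazone of acetaldehyde, drawn with the methyl group on C3 and the amino group on N4 on the same side; C3 now bears one hydrogen. The second product is propane, with a new hydrogen on each of C9 and C8. Both barriers count from the separated molecules, at B3LYP-D3(BJ)/def2-SVP in the gas phase, with geometries and harmonic frequencies of that level; in this class two molecules meet at the saddle point. To the electronic barrier is added the change in zero-point energy, the energy that a molecule's vibrations keep even at absolute zero. This step's barrier is 34.1 kcal/mol in electronic energy and 30.6 kcal/mol with zero-point energy: a correction of -3.5 kcal/mol. Four in five of 51 counted steps of the class show a correction from -3.7 kcal/mol to -2.8 kcal/mol, median -3.2 kcal/mol; this step's correction lies inside that range. A margin of 0.5 kcal/mol around the electronic barrier less 3.2 kcal/mol took in at least four in five of these steps: keep it for a further step. Tried on this step: 34.1 kcal/mol with 3.2 kcal/mol taken off comes to 30.9 kcal/mol; the calculation gives 30.6 kcal/mol: 0.3 kcal/mol off, inside the margin. On the same geometries the more reliable ωB97M-V/def2-TZVP gives this step an electronic barrier of 44.5 kcal/mol.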